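Which end of the azide goes onto which carbon of the alkene here, and how high is the barrier each way?

Let us begin with the drawing alone, since a good deal can be read from it. The azide is `Clc1cccc([N:1]=[N+:2]=[N-:3])c1`. Its chain of three nitrogens runs N1, N2, N3. N1 carries the benzene ring, which has a chlorine in the meta position, and N3 is the terminal atom with no substituent on it. The alkene is `CO/[CH:5]=[CH:8]/[N+](=O)[O-]`. Its two carbons, C5 and C8, are joined by a double bond, and each holds one hydrogen. C5 carries the methoxy group through its oxygen, and C8 carries the nitro group. The two ends of the azide differ from each other, then, and the two carbons of the alkene differ as well.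

Now the fork. Two new bonds must join the ends of the azide to the alkene carbons, and a ring of five atoms closes, but the ends can be paired in two ways. One pairing is `Clc1cccc([N:1]=[N+:2]=[N-:3])c1.CO/[CH:5]=[CH:8]/[N+](=O)[O-]>>CO[C@@H:5]1[N:1](c2cccc(Cl)c2)[N:2]=[N:3][C@H:8]1[N+](=O)[O-]`. Here N1-C5 forms and N3-C8 forms, and this path goes by the name nitro-bearing carbon at terminal nitrogen. The other pairing is `Clc1cccc([N:1]=[N+:2]=[N-:3])c1.CO/[CH:5]=[CH:8]/[N+](=O)[O-]>>CO[C@@H:5]1[N:3]=[N:2][N:1](c2cccc(Cl)c2)[C@H:8]1[N+](=O)[O-]`. Here N1-C8 forms and N3-C5 forms, and this path goes by the name nitro-bearing carbon at substituted nitrogen. In either case C5-C8 drops to a single bond, and so does N1-N2.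

What might one foresee from the structures alone? The forecaster reasoned that the alkene would be strongly polarised by its two opposing groups. It reasoned that the methoxy group would push electron density onto C8 and leave C5 as the electrophilic site. The forecaster expected N3 to be the electrophilic end of the azide, and it expected N1 to pair with an electrophilic carbon. The forecaster expected that C8 would bond to N3 and that C5 would bond to N1. The rival pairing would set like against like, and that mismatch should raise its barrier. The forecaster expected that the nitro-bearing carbon at terminal nitrogen path would have the lower barrier, and it expected a clear gap between the two.

Here the level is ωB97M-V/def2-TZVP//B3LYP-D3(BJ)/def2-SVP in the gas phase, energies are told in electronic energy and a barrier is measured from the separated molecules, save where something else is named. The blind forecast that the nitro-bearing carbon at terminal nitrogen path would have the lower barrier holds: the barrier in electronic energy above the separated molecules at ωB97M-V/def2-TZVP//B3LYP-D3(BJ)/def2-SVP in the gas phase on the nitro-bearing carbon at terminal nitrogen path, 19.7 kcal/mol, is lower than that on the nitro-bearing carbon at substituted nitrogen path, 23.4 kcal/mol. Now the size of the gap. The blind forecast of 3.0 kcal/mol for the gap by which the nitro-bearing carbon at terminal nitrogen path would lie below the other, both barriers taken in electronic energy above the separated molecules at ωB97M-V/def2-TZVP//B3LYP-D3(BJ)/def2-SVP in the gas phase, came out 0.7 kcal/mol too small, which counts as a hit. The nitro-bearing carbon at terminal nitrogen path is favoured over the nitro-bearing carbon at substituted nitrogen path, of the paths computed. Set the two barriers side by side and the barrier in electronic energy above the separated molecules at ωB97M-V/def2-TZVP//B3LYP-D3(BJ)/def2-SVP in the gas phase of the nitro-bearing carbon at substituted nitrogen path lies 3.7 kcal/mol above that of the nitro-bearing carbon at terminal nitrogen path.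

What do the two saddle points look like? The bond orders are of Wiberg's kind, in the IAO basis, at B3LYP-D3(BJ)/def2-SVP. Begin with the pairing of C5 and N1: N1-C5 has made 36% of its change in bond order at the transition state of the nitro-bearing carbon at terminal nitrogen path, and N3-C8 has made 38% of its change in bond order. Turn then to the rival pairing. On that path the reacting atoms form a ring of five atoms at the transition state. For the two new bonds there, N1-C8 has made 36% of its change in bond order at the transition state of the nitro-bearing carbon at substituted nitrogen path, and N3-C5 has made 44% of its change in bond order.

How far have the two paths come overall? The mean share of their change in bond order that the two forming bonds have made at the transition state of the nitro-bearing carbon at terminal nitrogen path, 37%, and that at the transition state of the nitro-bearing carbon at substituted nitrogen path, 40%, are about the same. The transition state is early in both paths. And how evenly do the two new bonds grow within each saddle point? The synchronicity at the transition state of the nitro-bearing carbon at substituted nitrogen path, 0.90, is smaller than that at the transition state of the nitro-bearing carbon at terminal nitrogen path, 0.97.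

Each path ends in a ring of five atoms, `CO[C@H]1[C@H]([N+](=O)[O-])N=NN1c1cccc(Cl)c1` on one and `CO[C@@H]1N=NN(c2cccc(Cl)c2)[C@H]1[N+](=O)[O-]` on the other. Between those rings and the starting molecules, the reaction energy in electronic energy between the separate, relaxed molecules of the two sides at ωB97M-V/def2-TZVP//B3LYP-D3(BJ)/def2-SVP in the gas phase on the nitro-bearing carbon at terminal nitrogen path, -25.9 kcal/mol, and that on the nitro-bearing carbon at substituted nitrogen path, -26.8 kcal/mol, are about the same.

One last look, this time at the level of the geometries themselves: the barrier in electronic energy above the separated molecules at B3LYP-D3(BJ)/def2-SVP in the gas phase on the nitro-bearing carbon at substituted nitrogen path, 17.6 kcal/mol, is higher than that on the nitro-bearing carbon at terminal nitrogen path, 14.1 kcal/mol.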